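`Cl[C:5]1=[C:4](Cc2ccccc2)[C@@H:7]2CC[C@H:2]1[C:8]2=[O:1]`

Which bonds have to break and which have to change order, C2-C8 and C7-C8 among them, in `Cl[C:5]1=[C:4](Cc2ccccc2)[C@@H:7]2CC[C@H:2]1[C:8]2=[O:1]>>[O+:1]#[C-:8].Cl[C:5]1=[CH:2]CC[CH:7]=[C:4]1Cc1ccccc1`?

The step drawn here, read from left to right, is a cheletropic loss of carbon monoxide from a cyclic ketone to a diene.

Start with the two bonds that break: C2-C8 and C7-C8. No pair of atoms that stands unbonded in the ketone ends up bonded, and every other change is a change of bond order.

Now read the ketone on the left. It is a bridged bicyclic ketone: C2 and C7 are the two bridgehead carbons, each bearing one hydrogen, and three bridges join them. One bridge is the carbonyl carbon C8 alone, with O1 double-bonded to it. A second is a pair of methylene groups. The third is the pair C5 and C4, joined by a double bond. C5 is bonded to C2 and bears a chlorine; C4 is bonded to C7 and bears a benzyl group, a methylene group carrying a phenyl ring. A six-membered ring runs through C2, C5, C4, C7 and the two methylene groups, and C8 spans that ring from C2 to C7.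

Now the changes of order. C8 leaves with O1 as carbon monoxide, `[C-:8]#[O+:1]`, and C8-O1 rises to a triple bond. C2-C5 rises to a double bond, C4-C7 rises to a double bond, and C5-C4 drops to a single bond.

What is new in the diene `Cl[C:5]1=[CH:2]CC[CH:7]=[C:4]1Cc1ccccc1` is the chain of C2, C5, C4 and C7 with its two double bonds inside the six-membered ring, and C2 and C7 now bear one hydrogen each and no carbonyl carbon.

On geometries from B3LYP-D3(BJ)/def2-SVP throughout: electronic energies in the gas phase, with barriers from the reactant at its lowest located minimum.

This step's barrier is 35.5 kcal/mol at B3LYP-D3(BJ)/def2-SVP and 33.4 kcal/mol at B3LYP-D3(BJ)/def2-TZVP: it moves by -2.1 kcal/mol.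

That move has a median of -3.5 kcal/mol in its class (378 steps computed alike) and runs from -4.0 kcal/mol to -2.7 kcal/mol in eight of ten: this step lies over the upper end of that span.

In eight of ten or more of these steps the class's median, added to the barrier at B3LYP-D3(BJ)/def2-SVP, gave the barrier at B3LYP-D3(BJ)/def2-TZVP to within 0.8 kcal/mol: on a next step of the class computed alike allow for that much.

For this step the sum did not come within the allowance: 32.0 kcal/mol, 1.4 kcal/mol from its barrier at B3LYP-D3(BJ)/def2-TZVP.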